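As drawn, the five-membered ring `Cl[C:6]1=[CH:1][CH:4]=[CH:8]C1` carries a chlorine on C6, one end of the four-carbon unit C6, C1, C4, C8; the other end, C8, bears hydrogen and adjoins the ring methylene. In `O=C1C=CC(=O)[CH:3]=[C:7]1Cl` the reacting double bond C3-C7 lies between the two carbonyl groups, with chlorine on C7 and hydrogen on C3. The bonds C6-C3 and C8-C7 form, and the product is `O=C1C=CC(=O)[C@@H:3]2[C@@:6]3(Cl)C[C@H:8]([CH:4]=[CH:1]3)[C@:7]12Cl`; the reacting atoms make a ring of six atoms at the endo transition state.

The forecaster reasoned that the carbonyl groups and the chlorine on C7 should make C3-C7 a willing partner for a ring-locked diene. It thought that the two chlorines on the reacting carbons would push the barrier up somewhat. The forecaster expected a clear release of energy, since two pi bonds would become two sigma bonds.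

For what comes next, energies are given in electronic energy at ωB97M-V/def2-TZVP//B3LYP-D3(BJ)/def2-SVP in the gas phase, unless something else is named, and a barrier is counted from the separated molecules. The saddle point lies behind a 10.8 kcal/mol barrier in electronic energy above the separated molecules at ωB97M-V/def2-TZVP//B3LYP-D3(BJ)/def2-SVP in the gas phase. On that height, the blind forecast of 15.0 kcal/mol for the barrier in electronic energy above the separated molecules at ωB97M-V/def2-TZVP//B3LYP-D3(BJ)/def2-SVP in the gas phase was 4.2 kcal/mol too high. The product side closes the balance with a reaction energy of -27.5 kcal/mol in electronic energy between the separate, relaxed molecules of the two sides at ωB97M-V/def2-TZVP//B3LYP-D3(BJ)/def2-SVP in the gas phase. The blind forecast of -28.0 kcal/mol for the reaction energy in electronic energy between the separate, relaxed molecules of the two sides at ωB97M-V/def2-TZVP//B3LYP-D3(BJ)/def2-SVP in the gas phase was 0.5 kcal/mol too low, which counts as a hit.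

The same saddle point can be quoted in other kinds of energy. Zero-point energy is the vibrational energy that a molecule keeps even in its lowest vibrational state. With it included, the calculation gives a 12.3 kcal/mol barrier in electronic energy with zero-point energy above the separated molecules at ωB97M-V/def2-TZVP//B3LYP-D3(BJ)/def2-SVP in the gas phase. The enthalpy version is an 11.7 kcal/mol barrier in enthalpy above the separated molecules at ωB97M-V/def2-TZVP//B3LYP-D3(BJ)/def2-SVP in the gas phase. In free energy one arrives at a 26.6 kcal/mol barrier in free energy (harmonic, 1 atm) above the separated molecules at ωB97M-V/def2-TZVP//B3LYP-D3(BJ)/def2-SVP in the gas phase. Treating the low modes differently leaves a 26.9 kcal/mol barrier in free energy (low modes after Grimme, 1 atm) above the separated molecules at ωB97M-V/def2-TZVP//B3LYP-D3(BJ)/def2-SVP in the gas phase. A change of standard state yields a 24.7 kcal/mol barrier in free energy (harmonic, 1 M) above the separated molecules at ωB97M-V/def2-TZVP//B3LYP-D3(BJ)/def2-SVP in the gas phase.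

The remaining choice is the starting point of the count. The two partners form a complex, and from it the climb comes out as an 18.5 kcal/mol barrier in electronic energy above the complex of the two partners at ωB97M-V/def2-TZVP//B3LYP-D3(BJ)/def2-SVP in the gas phase. The free-energy counterpart is a 21.4 kcal/mol barrier in free energy (harmonic, 1 M) above the complex of the two partners at ωB97M-V/def2-TZVP//B3LYP-D3(BJ)/def2-SVP in the gas phase.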